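The forecaster in this case had the structures, the list of bonds that change, the level of theory, the medium and the question put to it. It had no number from the calculation: no energy, no distance, no bond order. Four things were asked of it: a barrier, a length for each of the two forming bonds, and the position of the transition state on the path.

The step in question is `CN(C)C(=O)[N-:7]/[N+:1](C)=[N:6]/C.FC(F)(F)[C:4]#[CH:9]>>CN(C)C(=O)[N:7]1[N:1](C)[N:6](C)[C:4](C(F)(F)F)=[CH:9]1`. The step drawn here, read from left to right, is a 1,3-dipolar cycloaddition of an azimine to an alkyne. Partner A is `C/[N:6]=[N+:1](\C)[N-:7]C(=O)N(C)C`, which bears N1, N6 and N7, and partner B is `[CH:9]#[C:4]C(F)(F)F`, which bears C4 and C9.

The drawn structures settle a good deal. In partner A three nitrogens stand in a row. N7 carries the formal negative charge and the dimethylcarbamoyl group, N1 carries the formal positive charge and a methyl group, and N6 carries a methyl group. In partner B, C4 bears the trifluoromethyl group and C9 is the terminal carbon with its hydrogen. N6-C4 and N7-C9 are the two bonds that form, and they close a ring of five atoms: N7, N1, N6, C4 and C9. N6-N1, a double bond as drawn, drops to a single bond. C4-C9 is drawn as a triple bond in partner B and as a double bond in the product.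

The forecaster reasoned that the trifluoromethyl group would pull electron density out of the alkyne. The dipole should then act as the electron-rich partner. It argued that the terminal carbon C9 should be the more electrophilic site and should carry the larger lobe of the empty orbital. The forecaster expected N7-C9 to be the shorter of the two distances at the transition state; N6-C4 should stretch further next to the trifluoromethyl group on C4. The forecaster reasoned that the central pi bond of the azimine should be weak, and that the activated alkyne should be a good partner; these two features should keep the barrier down. The forecaster judged that its two distances would make the transition state central.

Now to the calculation, beginning with the overall form of the path: the path runs in one stage. The energies come next. The level is ωB97M-V/def2-TZVP//B3LYP-D3(BJ)/def2-SVP in the gas phase and the energies are given in electronic energy with zero-point energy, unless something else is named; a barrier is counted from the separated molecules. For this step the calculation gives a 10.6 kcal/mol barrier in electronic energy with zero-point energy above the separated molecules at ωB97M-V/def2-TZVP//B3LYP-D3(BJ)/def2-SVP in the gas phase. The blind forecast of 14.0 kcal/mol for the barrier in electronic energy with zero-point energy above the separated molecules at ωB97M-V/def2-TZVP//B3LYP-D3(BJ)/def2-SVP in the gas phase lies 3.4 kcal/mol over the calculated value. The closing of the ring comes with a reaction energy of -60.3 kcal/mol in electronic energy with zero-point energy between the separate, relaxed molecules of the two sides at ωB97M-V/def2-TZVP//B3LYP-D3(BJ)/def2-SVP in the gas phase.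

The geometry of the saddle point is the following question. The optimised structure has N6-C4 measuring 2.24 Å at the transition state. The forecast of 2.42 Å for N6-C4 is 0.18 Å longer than the calculated value. The second forming bond appears there as N7-C9 measuring 2.04 Å. The forecast of 2.18 Å for N7-C9 is 0.14 Å longer than the calculated value and counts as a hit. For the closed ring the calculation has N6-C4 measuring 1.41 Å at the product end of the path and N7-C9 measuring 1.41 Å.

Distances alone leave open how much bonding exists at the saddle point, and bond orders speak to that. By bond order is meant the Wiberg bond order in the IAO basis, by charge the IAO charge, at B3LYP-D3(BJ)/def2-SVP. The new ring is marked out by N6-C4 with a bond order of 0.29 at the transition state and N7-C9 with a bond order of 0.37. Among the bonds already present in the two molecules, the same structure has N6-N1 with a bond order of 1.41, N1-N7 with a bond order of 1.23 and C4-C9 with a bond order of 2.44.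

The charges come next, each atom taken from the start of the path to the saddle point. The calculation assigns -0.35 e on N7 at the reactant end of the path and -0.25 e on N7 at the transition state. The other end of the dipole has -0.21 e on N6 at the reactant end of the path and -0.16 e on N6 at the transition state. On the alkyne the values are -0.11 e on C4 at the reactant end of the path and -0.14 e on C4 at the transition state, and for its terminal carbon -0.11 e on C9 at the reactant end of the path and -0.13 e on C9 at the transition state. For the two molecules as wholes, partner A has given up 0.13 e of charge at the transition state, and partner B has taken up 0.13 e of charge at the transition state.

There remains the position of the saddle point on the path. N6-C4 stands at 27% of its change in bond order at the transition state, and N7-C9 stands at 34% of its change in bond order. The two forming bonds have made 30% of their change in bond order on average, with a synchronicity of 0.87 at the transition state. The blind forecast that the transition state would be central does not hold: the transition state is early.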